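Look at what the drawing puts on the reacting atoms: `N#CC[C:9](CCCC/[CH:2]=[CH:7]/[CH:8]=[CH2:3])=[CH2:4]>>N#CC[C@:9]12CCCC[C@H:2]1[CH:7]=[CH:8][CH2:3][CH2:4]2`. As drawn, from left to right, this step is an intramolecular Diels-Alder reaction.

Which atoms take part? Six carbons of one chain: C2, C7, C8, C3, C4 and C9. What do you see at them? C3 is a bare methylene end, and so is C4. C7 and C8 each carry one hydrogen and stand between the two ends of a conjugated pair of double bonds, C7-C2 and C3-C8. C2 carries one hydrogen and a tether of four methylene groups. At the far end of that tether stands C9, which has no hydrogen: it bears the tether, a cyanomethyl group and its double bond to C4. The cyano group stands one methylene away from C9.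

How many bonds form, then? Two, and both lie within the one molecule. C3-C4 forms between the two methylene ends. C2-C9 forms between the two carbons that the tether links, so a second ring closes. And the double bonds of the reactant? C3-C8 drops to a single bond. C7-C2 drops to a single bond. C4-C9 drops to a single bond. C8-C7 rises to a double bond.

What is new in the product? Two six-membered rings that share C2-C9: one made of C2, C7, C8, C3, C4 and C9, the other of C2, C9 and the four tether carbons. C9 now bears four carbons: C2, C4, the tether and the cyanomethyl group. C2 bears its hydrogen, C7, C9 and the tether.

B3LYP-D3(BJ)/def2-SVP, gas phase, for energies, geometries and harmonic frequencies alike; in this class one molecule passes through the saddle point, and both barriers count from the reactant at its lowest located minimum. Zero-point energy is what a molecule's vibrations keep at absolute zero; a barrier takes in its change from starting point to saddle point. The barrier goes from 28.6 kcal/mol in electronic energy to 29.2 kcal/mol with zero-point energy: by +0.6 kcal/mol. 338 reactions counted for the class: a median correction of +0.8 kcal/mol, four in five between +0.4 kcal/mol and +1.1 kcal/mol. What to try on a further reaction of the class: add 0.8 kcal/mol, allow a margin of 0.4 kcal/mol; at least four cases in five stayed inside that. This reaction's own sum, 29.4 kcal/mol, misses the computed 29.2 kcal/mol by 0.2 kcal/mol: inside the margin.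

How often such an estimate holds was counted on some computed cases of the class; for further cases it may hold less often.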